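`C1CC[CH:5]=[N+:2]([O-:1])C1.FC(F)(F)[N:8]=[CH2:7]`

We have two bonds to make, C5-C7 and O1-N8, in this reaction: `C1CC[CH:5]=[N+:2]([O-:1])C1.FC(F)(F)[N:8]=[CH2:7]>>FC(F)(F)[N:8]1[O:1][N:2]2CCCC[C@@H:5]2[CH2:7]1`. The step drawn here, read from left to right, is a 1,3-dipolar cycloaddition of a nitrone to an imine. This way round is one of two ways in which these two partners could add; calculation alone does not settle which way such partners take in an experiment.

Let us read the left side slowly. The nitrone `C1CC[CH:5]=[N+:2]([O-:1])C1` is built on a six-membered ring. Inside that ring C5 and N2 share a double bond; C5 carries one hydrogen, N2 carries a formal plus charge, and O1 hangs on N2 with a formal minus charge. N2 is thus the middle atom of the chain O1, N2, C5. The imine `FC(F)(F)[N:8]=[CH2:7]` is a short chain: C7 is a methylene end, doubly bonded to N8, and N8 bears the trifluoromethyl group.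

Now the right side. C5 is joined to C7 and O1 is joined to N8, so the two ends of one partner meet the two ends of the other. The product `FC(F)(F)[N:8]1[CH2:7][C@H:5]2CCCC[N:2]2[O:1]1` holds a five-membered ring fused to the six-membered ring. The members of the new ring are O1, N2, C5, C7 and N8. C5-N2 drops to a single bond, and C7-N8 drops to a single bond. Nothing else in the skeleton changes on the drawing: the trifluoromethyl group stays on N8 and the four ring methylenes stay where they are.

Before we walk along the path, we fix our terms. Here the level is B3LYP-D3(BJ)/def2-SVP in the gas phase, energies are told in electronic energy and a barrier is measured from the complex of the two partners, save where something else is named. By bond order is meant the Wiberg bond order in the IAO basis.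

We begin with the top of the climb. Where on the path does the transition state lie? The transition state comes at 49% of the stretch of the path in which the bonds change. Its shape in this calculation is exo.

Now we look at C5 and C7, and at O1 and N8, close to that top. 50% into the stretch of the path in which the bonds change, the electronic energy at B3LYP-D3(BJ)/def2-SVP in the gas phase stands at 19.9 kcal/mol above the complex of the two partners; C5-C7 is 1.85 Å long (bond order 0.59), O1-N8 is 2.24 Å long (0.28). The climb itself comes out as a barrier that comes to 19.9 kcal/mol above the complex of the two partners, in electronic energy at B3LYP-D3(BJ)/def2-SVP in the gas phase. Beside it we set a barrier that comes to 22.6 kcal/mol above the complex of the two partners, in electronic energy at ωB97M-V/def2-TZVP//B3LYP-D3(BJ)/def2-SVP in the gas phase.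

How much of the change in bond order has been made by the transition state? The two forming bonds have made 44% of their change in bond order at the transition state, on average: by that measure (under 40% early, over 60% late) it is central; where it lies on the way, in per cent of the stretch, is another measure. Which of the two new bonds has come further there? At the transition state, O1-N8 is less advanced than C5-C7. And do C5-C7 and O1-N8 change together, or one after the other? Along the path C5-C7 changes before O1-N8. In numbers, C5-C7 is half changed at 45% of the stretch of the path in which the bonds change, and O1-N8 is half changed at 69% of that stretch. The path runs in one stage.

We go on along the path and look at C5-C7 and O1-N8 once again. 98% into the stretch of the path in which the bonds change, the electronic energy at B3LYP-D3(BJ)/def2-SVP in the gas phase stands at 15.4 kcal/mol above the complex of the two partners; C5-C7 is 1.57 Å long (bond order 0.93), O1-N8 is 1.65 Å long (0.76). For the step as a whole, the calculation has a reaction energy that comes to 14.4 kcal/mol between the minima at the two ends of the path, in electronic energy at B3LYP-D3(BJ)/def2-SVP in the gas phase.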